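Problem as set: take the rearrangement `N/[N:9]=[N:4]\[CH2:5][CH:8](O)O>>[NH2+]=[N:9][N:4]([CH2-:5])[CH:8](O)O`. How high is the barrier, and which of the two bonds to the migrating carbon has changed further at the transition state? The convention for the answer: what follows is electronic energy at B3LYP-D3/TZVP in the gas phase wherever nothing else is named, with each barrier counted from the reactant as the data set optimised it on its own. Bond orders and charges are ours, at B3LYP-D3(BJ)/def2-SVP on the geometries of the RGD1 data set; the energies are that set's own, at B3LYP-D3/TZVP; the set assigned the saddle point to this reaction with a trained classifier, and it reports no path followed from it at a DFT level.

Solution, beginning with the drawings. In the reactant `N/[N:9]=[N:4]\[CH2:5][CH:8](O)O`, C8 carries two hydroxyl groups and one hydrogen and is bonded to the methylene carbon C5. C5 is bonded to N4, and N4 is double-bonded to N9. In the product `[CH2-:5][N:4]([N:9]=[NH2+])[CH:8](O)O`, C8 sits on N4, and C5 remains on N4 as a methylene group drawn with a negative formal charge. The positive formal charge is drawn on the terminal nitrogen. So C8-N4 forms and C8-C5 breaks. C8 shifts between two neighbouring atoms, and the reacting atoms C8, C5 and N4 make a ring of three at the saddle point.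

What would one guess with no computer? The forecaster reasoned that a neutral molecule becoming a charge-separated one with no solvent around should cost a great deal. It thought a saturated migrating carbon has no pi system to spread charge in a bridged arrangement, and it mistakenly thought the negative carbon is left unstabilised next to nitrogen lone pairs, when in fact the product is an azomethine imine, in which that carbon shares its charge with N9. The forecaster judged that the lone pair on N4 and the hydroxyl groups on C8 would help somewhat, but that they could not make up for the charge separation. A very high barrier was therefore expected. For the geometry, the forecaster pictured a three-centred saddle point with both bonds to C8 stretched, and it expected the contact to nitrogen to be the shorter one because the lone pair should engage C8 early.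

Now the energies. The calculation gives a 76.4 kcal/mol barrier in electronic energy at B3LYP-D3/TZVP in the gas phase (above the reactant as the data set optimised it on its own). On the height: the blind forecast of 72.0 kcal/mol for the barrier in electronic energy at B3LYP-D3/TZVP in the gas phase (above the reactant as the data set optimised it on its own) came out 4.4 kcal/mol too low. For the balance of the two sides the calculation gives a reaction energy of 23.2 kcal/mol in electronic energy at B3LYP-D3/TZVP in the gas phase (between the molecules of the two sides, each as the data set optimised it on its own). For the back reaction it gives a 53.2 kcal/mol reverse barrier in electronic energy at B3LYP-D3/TZVP in the gas phase (above the product as the data set optimised it on its own).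

Next the geometry of the three-membered ring. On the new contact: the blind forecast of 1.95 Å for C8-N4 at the transition state came out 0.26 Å too short. On the carbon-carbon contact: the forecast of 2.10 Å for C8-C5 came out 0.32 Å too short.

How far has each bond changed at the saddle point? A note for later on definitions: charges are IAO charges and bond orders are Wiberg bond orders in the IAO basis, at B3LYP-D3(BJ)/def2-SVP on the data set's geometries. The calculation gives a C8-N4 bond order of 0.23 at the transition state and a C8-C5 bond order of 0.31. In shares of the change: C8-N4 has made 25% of its change in bond order, and C8-C5 has made 69% of its change in bond order. On the position of the saddle point: the transition state is central. The two other bonds to N4 respond as well, with a C5-N4 bond order of 1.27 at the transition state and an N9-N4 bond order of 1.65. Where does the charge sit? The calculation puts a charge of -0.39 e on C5, a charge of 0.35 e on C8 and a charge of -0.10 e on N4.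

In short: a barrier of 76.4 kcal/mol in electronic energy at B3LYP-D3/TZVP in the gas phase (above the reactant as the data set optimised it on its own); C8-C5 further along than C8-N4 at the transition state.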